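Start with the groups at the reacting atoms, read straight off the drawing: `C/[CH:1]=[C:8](/C(=[OH+])[CH:4]=[CH2:5])C(F)(F)F>>C[C@@H:1]1[CH2:5][CH+:4]C(O)=[C:8]1C(F)(F)F`. The step drawn here, read from left to right, is a Nazarov cyclisation. The reactant is a protonated ketone, with the formal positive charge on the oxygen, and its carbonyl carbon carries two alkene arms. One arm is a vinyl group: C4 is joined to the carbonyl carbon and bears one hydrogen, and C5 is the methylene end of that arm, with two hydrogens. In the other arm, C8 is joined to the carbonyl carbon and bears the trifluoromethyl group. Its double-bond partner C1 bears one hydrogen and a methyl group. As drawn, that methyl group stands trans to the carbonyl carbon across the C8-C1 double bond. Reading along the skeleton gives a chain of five carbons: C1, C8, the carbonyl carbon, C4, C5. C1 and C5 are its two ends, and the reaction joins them. C5-C1 forms as a new single bond. C5-C4 drops to a single bond, and C8-C1 drops to a single bond. The product `C[C@@H:1]1[CH2:5][CH+:4]C(O)=[C:8]1C(F)(F)F` holds a new ring of five carbons. In it, C1 is a stereocentre bearing the methyl group and one hydrogen, C5 is a ring methylene, and C4 bears one hydrogen and the formal positive charge. The former carbonyl carbon now carries a hydroxyl group and a ring double bond, and its partner in that double bond is C8, which still bears the trifluoromethyl group. Barriers from the reactant at its lowest located minimum, in electronic energy, in the gas phase, on geometries optimised at B3LYP-D3(BJ)/def2-SVP. The barrier of this step: 20.5 kcal/mol at M06-2X/def2-TZVP; 19.5 kcal/mol at ωB97M-V/def2-TZVP; the move, -1.0 kcal/mol. Eight of ten of the 73 steps of its class computed alike show a move between -1.6 kcal/mol and -0.3 kcal/mol, with a median of -0.7 kcal/mol: this step lies inside that span. The barrier at M06-2X/def2-TZVP with the class's median added came within 0.9 kcal/mol of the barrier at ωB97M-V/def2-TZVP in eight of ten or more of these steps: allow for as much on a next step of the class. On this step itself 20.5 kcal/mol with the median added gives 19.8 kcal/mol, 0.3 kcal/mol from the 19.5 kcal/mol at ωB97M-V/def2-TZVP: within that allowance; taken as it is, the barrier at M06-2X/def2-TZVP misses that at ωB97M-V/def2-TZVP by 1.0 kcal/mol; this step is itself among the 73 steps counted.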